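Two bonds have to break in `COC(=O)[C@@]1(F)C[C@H:2]2[C:3](=O)[O:7][C@@H:5]1[CH:9]=[CH:1]2>>O=[C:3]=[O:7].COC(=O)[C@@]1(F)C[CH:2]=[CH:1][CH:9]=[CH:5]1`: C2-C3 and C5-O7. No new bond between atoms that were apart has to form. I read the reactant. A six-membered carbocycle carries the fluorine and the ester group on one carbon, and that carbon is bonded to C5. C2 and C5 are linked by a bridge of two atoms: C3, which bears a carbonyl oxygen, and O7. C1 and C9 hold the one double bond of the carbocycle. Now I follow the electrons around. C3 leaves with O7 as carbon dioxide, and O7-C3 rises to a double bond. In the ring, C2-C1 rises to a double bond. C9-C5 rises to a double bond too. C1-C9 drops to a single bond. The ring that stays behind is a diene.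

The step drawn here, read from left to right, is a retro-Diels-Alder loss of carbon dioxide from the bicyclic adduct of a 2-pyrone and an alkene.

That settles the structures, so I turn to the energy. The saddle point and the minima on both sides were optimised at B3LYP-D3(BJ)/def2-SVP in the gas phase. Every other level here is a single point on those geometries. How high is this saddle point? How far apart do the levels put it, and in which direction? One convention comes before any number: unless something else is named, barriers are counted from the reactant at its lowest located minimum and given in electronic energy, in the gas phase, at B3LYP-D3(BJ)/def2-SVP.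

I take the shifts in turn, beginning with the level that shares the basis set of the geometry. Going from B3LYP-D3(BJ)/def2-SVP to B3LYP/def2-SVP//B3LYP-D3(BJ)/def2-SVP, in electronic energy in the gas phase, moves the barrier, counted from the reactant at its lowest located minimum, by 0.7 kcal/mol: the two values count as about the same. Next I change the basis set. Going from B3LYP-D3(BJ)/def2-SVP to B3LYP-D3(BJ)/def2-TZVP//B3LYP-D3(BJ)/def2-SVP, in electronic energy in the gas phase, lowers the barrier, counted from the reactant at its lowest located minimum, by 2.7 kcal/mol. Then I change the functional on that basis set. Going from B3LYP-D3(BJ)/def2-SVP to ωB97X-D/def2-TZVP//B3LYP-D3(BJ)/def2-SVP, in electronic energy in the gas phase, raises the barrier, counted from the reactant at its lowest located minimum, by 5.2 kcal/mol.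

Now for the barriers themselves, in the same order of levels. In the calculation, on the geometries optimised at B3LYP-D3(BJ)/def2-SVP, the saddle point's and those of the minima on both sides, the barrier in electronic energy above the reactant at its lowest located minimum in the gas phase comes to 31.9 kcal/mol at B3LYP-D3(BJ)/def2-SVP, 32.6 kcal/mol at B3LYP/def2-SVP, 29.2 kcal/mol at B3LYP-D3(BJ)/def2-TZVP and 37.1 kcal/mol at ωB97X-D/def2-TZVP.

What about the two ends of the step? The products are `O=C=O` and the diene `COC(=O)[C@]1(F)C=CC=CC1`. The calculation gives a reaction energy of -4.2 kcal/mol between the separate, relaxed molecules of the two sides, in electronic energy at B3LYP-D3(BJ)/def2-SVP in the gas phase. Beside it I write a reaction energy of -10.3 kcal/mol between the separate, relaxed molecules of the two sides, in electronic energy at B3LYP/def2-SVP//B3LYP-D3(BJ)/def2-SVP in the gas phase. Next comes a reaction energy of -11.7 kcal/mol between the separate, relaxed molecules of the two sides, in electronic energy at B3LYP-D3(BJ)/def2-TZVP//B3LYP-D3(BJ)/def2-SVP in the gas phase. My last entry is a reaction energy of -7.7 kcal/mol between the separate, relaxed molecules of the two sides, in electronic energy at ωB97X-D/def2-TZVP//B3LYP-D3(BJ)/def2-SVP in the gas phase.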